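Bonds to make and break in `CS(=O)(=O)[N:1]=[N+:5]=[N-:7].CO[C:6](OC)=[CH2:2]>>CO[C:6]1(OC)[N:1](S(C)(=O)=O)[N:5]=[N:7][CH2:2]1`: N1-C6 and N7-C2 are the two new bonds. No drawn bond breaks. C6-C2 drops to a single bond, and N1-N5 drops to a single bond. N1 is the azide nitrogen carrying the sulfonyl group, and N7 is the terminal nitrogen of the azide. C6 holds both methoxy groups, and C2 is the methylene end of the alkene. So N1 ends up joined to C6 and N7 ends up joined to C2. The product holds a five-membered ring.

The step drawn here, read from left to right, is a 1,3-dipolar cycloaddition of an azide to an alkene.

Open points for later me: how high is the barrier, how far does that value travel as the kind of energy changes, and where does the step end relative to its start?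

Convention first: the setting, unless another is named: electronic energy, ωB97M-V/def2-TZVP//B3LYP-D3(BJ)/def2-SVP, the gas phase, with a barrier measured from the separated molecules. The saddle point of this step has a barrier that comes to 9.7 kcal/mol above the separated molecules, in electronic energy at ωB97M-V/def2-TZVP//B3LYP-D3(BJ)/def2-SVP in the gas phase.

Now the kinds of energy, one term at a time. Zero-point energy goes in next, and the calculation shows a barrier that comes to 10.8 kcal/mol above the separated molecules, in electronic energy with zero-point energy at ωB97M-V/def2-TZVP//B3LYP-D3(BJ)/def2-SVP in the gas phase. Thermal terms turn this into the enthalpy, with a barrier that comes to 10.3 kcal/mol above the separated molecules, in enthalpy at ωB97M-V/def2-TZVP//B3LYP-D3(BJ)/def2-SVP in the gas phase.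

Note to self: the free energy of activation is the free-energy difference between the saddle point and the separated molecules, at a stated temperature and standard state.

Taking it with harmonic modes gives a barrier that comes to 24.6 kcal/mol above the separated molecules, in free energy (harmonic, 1 atm) at ωB97M-V/def2-TZVP//B3LYP-D3(BJ)/def2-SVP in the gas phase. Seen as a shift, at B3LYP-D3(BJ)/def2-SVP in the gas phase, free energy (harmonic, 1 atm) in place of electronic energy raises the barrier, counted from the separated molecules, by 14.9 kcal/mol. Then the low modes get Grimme's treatment, and the saddle point comes out with a barrier that comes to 24.8 kcal/mol above the separated molecules, in free energy (low modes after Grimme, 1 atm) at ωB97M-V/def2-TZVP//B3LYP-D3(BJ)/def2-SVP in the gas phase.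

The remaining variable is the standard state. Harmonic again, it brings a barrier that comes to 22.7 kcal/mol above the separated molecules, in free energy (harmonic, 1 M) at ωB97M-V/def2-TZVP//B3LYP-D3(BJ)/def2-SVP in the gas phase. With the Grimme low modes, it brings a barrier that comes to 22.9 kcal/mol above the separated molecules, in free energy (low modes after Grimme, 1 M) at ωB97M-V/def2-TZVP//B3LYP-D3(BJ)/def2-SVP in the gas phase.

Now the end of the path. The step has a -21.1 kcal/mol reaction energy between the minima at the two ends of the path, in electronic energy at ωB97M-V/def2-TZVP//B3LYP-D3(BJ)/def2-SVP in the gas phase. The path also shows a -17.4 kcal/mol reaction energy between the minima at the two ends of the path, in electronic energy at B3LYP-D3(BJ)/def2-SVP in the gas phase.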